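Which groups sit on the atoms that react? The reaction as drawn is `N#CC[N:9]=[N+:6]=[N-:7].C[C:5](C)=[CH:3]C1OCCO1>>C[C:5]1(C)[N:7]=[N:6][N:9](CC#N)[C@@H:3]1C1OCCO1`. C5 bears two methyl groups, and C3 bears one hydrogen and an acetal ring. N9 bears a methylene group that carries the cyano group, and N7 is the terminal nitrogen of the azide. N9-C3 and N7-C5 form, C3-C5 drops to a single bond, and N9-N6 drops to a single bond.

As drawn, from left to right, this step is a 1,3-dipolar cycloaddition of an azide to an alkene.

What height should one expect from these structures alone? The forecaster reasoned that one transition state would cost both partners distortion and entropy. It thought the two methyl groups and the acetal would push the barrier up. It argued that help from the cyano group would leave that push in place. The forecaster judged that two new sigma bonds would outweigh the loss of two pi bonds. It expected a release of energy, and it reasoned that the ring carbon with two methyl groups would give some of that back.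

Any height needs agreed terms: unless the sentence names something else, read every energy as electronic energy at ωB97M-V/def2-TZVP on geometries from B3LYP-D3(BJ)/def2-SVP in the gas phase and every barrier as measured from the separated molecules. How high, then, is the saddle point? The calculation finds a 15.9 kcal/mol barrier in electronic energy above the separated molecules at ωB97M-V/def2-TZVP//B3LYP-D3(BJ)/def2-SVP in the gas phase. The blind forecast of 23.0 kcal/mol for the barrier in electronic energy above the separated molecules at ωB97M-V/def2-TZVP//B3LYP-D3(BJ)/def2-SVP in the gas phase proved 7.1 kcal/mol too high.

Is that bare number all that has to be known? Vibration comes next, and the count stands at a 16.8 kcal/mol barrier in electronic energy with zero-point energy above the separated molecules at ωB97M-V/def2-TZVP//B3LYP-D3(BJ)/def2-SVP in the gas phase. The enthalpy of activation is the difference in enthalpy between the transition state and the starting point of the count. For this saddle point the calculation has a 16.3 kcal/mol barrier in enthalpy above the separated molecules at ωB97M-V/def2-TZVP//B3LYP-D3(BJ)/def2-SVP in the gas phase.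

What happens once free energy is asked for? The count opens with a 30.5 kcal/mol barrier in free energy (harmonic, 1 atm) above the separated molecules at ωB97M-V/def2-TZVP//B3LYP-D3(BJ)/def2-SVP in the gas phase. The standard state must be named too, and a change of it brings a 28.6 kcal/mol barrier in free energy (harmonic, 1 M) above the separated molecules at ωB97M-V/def2-TZVP//B3LYP-D3(BJ)/def2-SVP in the gas phase. The low modes need their own look, which brings a 31.0 kcal/mol barrier in free energy (low modes after Grimme, 1 atm) above the separated molecules at ωB97M-V/def2-TZVP//B3LYP-D3(BJ)/def2-SVP in the gas phase. With both choices made, the figure is a 29.1 kcal/mol barrier in free energy (low modes after Grimme, 1 M) above the separated molecules at ωB97M-V/def2-TZVP//B3LYP-D3(BJ)/def2-SVP in the gas phase.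

Where should the count begin? Two partners offer two zeros: the separated molecules and the complex that they form. Taking the second yields a 23.2 kcal/mol barrier in electronic energy above the complex of the two partners at ωB97M-V/def2-TZVP//B3LYP-D3(BJ)/def2-SVP in the gas phase. How far apart do the two zeros lie? Counted from the complex of the two partners the barrier in electronic energy at B3LYP-D3(BJ)/def2-SVP in the gas phase is 10.8 kcal/mol higher than counted from the separated molecules. One caution: in a basis of this size each partner borrows the other's basis functions once the two are close, which lowers the complex and the transition state by a few kcal/mol against the separated molecules (basis-set superposition).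

Where does the step lead? The path closes with a reaction energy that comes to -32.6 kcal/mol in electronic energy between the minima at the two ends of the path at ωB97M-V/def2-TZVP//B3LYP-D3(BJ)/def2-SVP in the gas phase. Beside it stands a reaction energy that comes to -26.7 kcal/mol in electronic energy between the minima at the two ends of the path at B3LYP-D3(BJ)/def2-SVP in the gas phase. Last comes a reaction energy that comes to -40.5 kcal/mol in electronic energy between the separate, relaxed molecules of the two sides at ωB97M-V/def2-TZVP//B3LYP-D3(BJ)/def2-SVP in the gas phase. The blind forecast of -28.0 kcal/mol for the reaction energy in electronic energy between the separate, relaxed molecules of the two sides at ωB97M-V/def2-TZVP//B3LYP-D3(BJ)/def2-SVP in the gas phase proved 12.5 kcal/mol too high.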